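In `CO[C@@:9]12[CH:5]=[CH:2][C@@H:7]([CH2:1][CH2:3]1)[C:10]([N+](=O)[O-])=[C:8]2C(F)(F)F>>CO[c:9]1[cH:5][cH:2][cH:7][c:10]([N+](=O)[O-])[c:8]1C(F)(F)F.[CH2:1]=[CH2:3]`, a methoxy group sits on C9 and a hydrogen on C7, the two bridgehead carbons of the reactant; next to them, C8 carries a trifluoromethyl group and C10 a nitro group. The step drawn here, read from left to right, is a retro-Diels-Alder loss of an alkene from a bicyclooctadiene to an arene.

The reactant `CO[C@@:9]12[CH:5]=[CH:2][C@@H:7]([CH2:1][CH2:3]1)[C:10]([N+](=O)[O-])=[C:8]2C(F)(F)F` is a bicyclic diene in which three two-carbon bridges join C9 to C7. One bridge runs through C5 and C2 and holds a double bond, a second runs through C8 and C10 and holds the other double bond, and the third is saturated, with the methylene carbons C3 and C1. The bonds that break are C9-C3 and C7-C1, the two single bonds that tie the saturated bridge to the bridgeheads. No bond forms between atoms that are unbonded in the reactant. C1 and C3 make up the second product, ethene, `[CH2:1]=[CH2:3]`, and C1-C3 rises to a double bond. The other six carbons, C9, C5, C2, C7, C10 and C8, make up the ring of the first product, the arene `CO[c:9]1[cH:5][cH:2][cH:7][c:10]([N+](=O)[O-])[c:8]1C(F)(F)F`. In this ring C8 stands between C9 and C10, and C5, C2 and C7 each bear one hydrogen. C9-C5, C9-C8, C2-C7 and C7-C10, drawn single in the reactant, gain double-bond character in the arene; C5-C2 and C10-C8, drawn double in the reactant, become ring bonds of the same kind. C9 and C7 each go from four bonded neighbours to three. Both are stereocentres in the reactant as drawn, and the arene has none.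

A reaction energy is the difference between the separate, relaxed molecules of the two sides; the comparison is of electronic energies in the gas phase; one set of geometries, optimised at B3LYP-D3(BJ)/def2-SVP, serves both levels. The reaction energy of this step is -1.4 kcal/mol at B3LYP-D3(BJ)/def2-SVP, 2.4 kcal/mol at ωB97M-V/def2-TZVP; that is a shift of +3.8 kcal/mol; the two levels give the reaction energy opposite signs. Among the 149 steps counted for this class, the same change of level shifts the reaction energy by +3.6 kcal/mol in the median, by +2.4 kcal/mol to +5.3 kcal/mol in eight of ten; among those counted, this step lies inside that span. On a further step of the class, its reaction energy at B3LYP-D3(BJ)/def2-SVP plus 3.6 kcal/mol stands for the one at ωB97M-V/def2-TZVP, usually to within 1.7 kcal/mol, that span's farthest reach from its median; such a margin covers the move from one level to the other and says nothing of the error left at the second. Applied to this step, the rule turns -1.4 kcal/mol into 2.2 kcal/mol (plus 3.6 kcal/mol), where ωB97M-V/def2-TZVP gives 2.4 kcal/mol; the two values lie 0.2 kcal/mol apart, inside the margin.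

How often such an estimate holds was counted on some computed cases of the class; for further cases it may hold less often.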